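When I see "the barrier" quoted for this step, what number am I actually looking at?

Let us start from the drawing: `O=[C:1]=[C:9](Cl)Cl.C[Si](C)(C)[C:4]#[C:2]C(F)(F)F>>C[Si](C)(C)[C:4]1=[C:2](C(F)(F)F)[C:1](=O)[C:9]1(Cl)Cl`. In the left-hand molecule, C1 carries the oxygen and C9 carries two chlorine atoms. In its partner, C4 carries the trimethylsilyl group and C2 carries the trifluoromethyl group. The new bonds are C9-C4 and C1-C2, so two bonds form. C9-C1 is drawn double on the left and drops to a single bond in the product. C2-C4 is drawn triple on the left and double in the product. The product contains a four-membered ring, and the oxygen stays on it as a carbonyl group. As drawn, from left to right, this step is a [2+2] cycloaddition of a ketene with an alkyne to a cyclobutenone.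

That much the drawing tells you. What it leaves open are the questions behind yours. How high is the saddle point on this path? From which point is that height counted? And when the geometries stay as they are and only the method for the energy changes, how far does the number move?

A height always carries a convention with it. To fix one here, energies are given in electronic energy at ωB97M-V/def2-TZVP//B3LYP-D3(BJ)/def2-SVP in the gas phase and a barrier is counted from the complex of the two partners, unless something else is named. On that footing, the step has a barrier of 20.7 kcal/mol above the complex of the two partners, in electronic energy at ωB97M-V/def2-TZVP//B3LYP-D3(BJ)/def2-SVP in the gas phase. That is the number to have in mind whenever the word stands alone in this discussion.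

Now keep the structures and change the level of theory. With the saddle point and the minima on both sides kept as optimised at B3LYP-D3(BJ)/def2-SVP, the barrier in electronic energy above the complex of the two partners in the gas phase comes to 17.9 kcal/mol at B3LYP-D3(BJ)/def2-SVP, 20.1 kcal/mol at M06-2X/6-311+G(d,p), 14.9 kcal/mol at PBE0-D3(BJ)/def2-TZVP, 20.9 kcal/mol at ωB97X-D/def2-SVP and 20.7 kcal/mol at ωB97M-V/def2-TZVP. Each of those numbers belongs to the same saddle point. The geometries came from one of these levels, and the others can be read as shifts from it. Taking them one at a time, going from B3LYP-D3(BJ)/def2-SVP to M06-2X/6-311+G(d,p)//B3LYP-D3(BJ)/def2-SVP, in electronic energy in the gas phase, raises the barrier, counted from the complex of the two partners, by 2.2 kcal/mol. In the same way, going from B3LYP-D3(BJ)/def2-SVP to PBE0-D3(BJ)/def2-TZVP//B3LYP-D3(BJ)/def2-SVP, in electronic energy in the gas phase, lowers the barrier, counted from the complex of the two partners, by 3.0 kcal/mol. Likewise, going from B3LYP-D3(BJ)/def2-SVP to ωB97X-D/def2-SVP//B3LYP-D3(BJ)/def2-SVP, in electronic energy in the gas phase, raises the barrier, counted from the complex of the two partners, by 3.0 kcal/mol.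

Where does the step lead, once past the saddle point? The step shows a reaction energy that comes to -46.5 kcal/mol between the minima at the two ends of the path, in electronic energy at ωB97M-V/def2-TZVP//B3LYP-D3(BJ)/def2-SVP in the gas phase. The path has a reaction energy that comes to -47.9 kcal/mol between the minima at the two ends of the path, in electronic energy at B3LYP-D3(BJ)/def2-SVP in the gas phase.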